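Two amino groups sit on the carbons of the double bond of the reactant in `C/[C:5](=[C:8](\N)[C:2](=O)O)[NH2:3]>>C[C:5]#[C:8]N.O=[C:2](O)[NH2:3]`: C5 bears N3 and a methyl group, and C8 bears the other amino group and, through C2, the carboxylic acid group. In this step a carbon-nitrogen bond forms, a carbon-carbon bond breaks, a carbon-nitrogen bond breaks and a carbon-carbon double bond becomes a triple bond; the steps of its class, steps that start from one molecule, taken from a public data set and computed anew, all share this pattern of bonds between the same elements. For the class it counts which bonds change and which of them share an atom, nothing else in the molecule; no member has more than 10 non-hydrogen atoms. The reactant `C/[C:5]([NH2:3])=[C:8](\N)[C:2](=O)O` is a single open-chain molecule, an unsaturated amino acid with a second amino group. Across the C5-C8 double bond, N3 and C2 are drawn cis, and the methyl group is cis to the amino group on C8. The reacting atoms run along the chain C2, C8, C5, N3, and at the saddle point they form a ring of four atoms. Two bonds break: C2-C8, which parts the carboxylic acid group from the alkene carbon, and C5-N3, which takes N3 off C5. C2-N3 is the new bond, and the C5-C8 bond rises to a triple bond. Two molecules result: `C[C:5]#[C:8]N`, an alkyne with the methyl group on C5 and the amino group on C8, and `[NH2:3][C:2](=O)O`, carbamic acid, whose C2 now bears N3 beside its carbonyl oxygen and hydroxyl group. Electronic energies in the gas phase, barriers from the minimum at the reactant end of the path; both levels on geometries from B3LYP-D3(BJ)/def2-SVP. 87.2 kcal/mol at B3LYP/def2-SVP, 87.5 kcal/mol at B3LYP-D3(BJ)/def2-SVP: this step's barrier moves by +0.3 kcal/mol between the two. For that change the class's median is -0.1 kcal/mol over 56 steps computed alike; eight of ten lie between -1.1 kcal/mol and +0.5 kcal/mol; this step lies inside that span. A small median move, -0.1 kcal/mol: the allowance is what to mind; take the barrier at B3LYP/def2-SVP of a next step computed alike and add the median of its class; the barrier at B3LYP-D3(BJ)/def2-SVP should lie within 1.0 kcal/mol of that: it held in eight of ten or more of these steps. With nothing added this step's barriers at B3LYP/def2-SVP and at B3LYP-D3(BJ)/def2-SVP lie 0.3 kcal/mol apart; the class's median added gives a sum of 87.1 kcal/mol, 0.4 kcal/mol away: within the allowance; on this step the median added makes the miss larger, not smaller. This step belongs to the 56 steps counted.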